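On seeing `CC(=O)[C:8]#[N+:2][S-:9].CC(C)(C)[C:1]#[CH:4]>>CC(=O)[c:8]1[n:2][s:9][c:1](C(C)(C)C)[cH:4]1`, the forecaster thought of a three-atom dipole closing a five-membered ring across a triple bond. The step drawn here, read from left to right, is a 1,3-dipolar cycloaddition of a nitrile sulfide to an alkyne. Partner A is `CC(=O)[C:8]#[N+:2][S-:9]`, which bears N2, C8 and S9, and partner B is `[CH:4]#[C:1]C(C)(C)C`, which bears C1 and C4. Reading the drawing as any of us would, C8 carries the acetyl group, C1 carries the tert-butyl group and C4 is the alkyne carbon with the hydrogen on it. Two bonds form, C8-C4 and S9-C1, and those are the ones to watch.

The forecaster reasoned that the acetyl group would pull electron density out of the dipole and make C8 the electrophilic end. It expected the tert-butyl group to push density toward C4 and to shield C1. The forecaster concluded that the pairing of C8 with C4 should lead the way. It pictured the large, diffuse sulfur reaching for the shielded carbon and staying at a longer distance. The forecaster argued that sulfur would form longer bonds to carbon in any case, and that this would widen the difference between the two distances.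

For the height of the climb, the forecaster thought that the energy released in making the ring should pull the saddle point toward the reactants. The loss of two pi bonds and the cost of organizing the partners should keep a real barrier in place. It reasoned that the acetyl group should lower the acceptor orbital of the dipole and ease that barrier. The forecaster concluded that the saddle point would be central.

Now to the computed structures. The path runs in one stage, and the saddle point on it has a single imaginary frequency of 292i cm-1. The carbon-carbon contact comes first on my list: the optimised structure has C8-C4 at 2.11 Å at the transition state. The forecast of 2.15 Å for C8-C4 was 0.04 Å too long, which counts as a hit. The sulfur contact is next, with S9-C1 at 3.48 Å. The forecast of 2.55 Å for S9-C1 was 0.93 Å too short. For scale, the finished ring has C8-C4 at 1.43 Å at the product end of the path and S9-C1 at 1.75 Å.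

By bond order is meant the Wiberg bond order in the IAO basis, by charge the IAO charge, at B3LYP-D3(BJ)/def2-SVP. How far have the bonds come at the saddle point? The calculation has a C8-C4 bond order of 0.29 at the transition state and an S9-C1 bond order of 0.12. As percentages, C8-C4 stands at 23% of its change in bond order, and S9-C1 stands at 10% of its change in bond order. The two forming bonds have made 17% of their change in bond order on average, with a synchronicity of 0.61 at the transition state. The old multiple bonds stand at a C8-N2 bond order of 2.10 at the transition state and a C4-C1 bond order of 2.61. The blind forecast that the transition state would be central does not hold: the saddle point is early.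

The motion across the saddle point is worth a look too. C8-C4 makes up 90% of the stretching of the two forming bonds in the imaginary mode, and S9-C1 makes up 10% of the stretching of the two forming bonds in the imaginary mode. Along the path C8-C4 changes before S9-C1.

Next, the electrons. Among the frontier orbitals, the gap from the HOMO of partner B to the LUMO of partner A at B3LYP-D3(BJ)/def2-SVP, 4.5 eV, is smaller than the gap from the HOMO of partner A to the LUMO of partner B at B3LYP-D3(BJ)/def2-SVP, 7.9 eV. On charge, partner B has given up 0.09 e of charge at the transition state, and partner A has taken up 0.09 e of charge at the transition state.

That leaves the energies, which are what a chemist planning this step wants to see. What follows is free energy (low modes after Grimme, 1 atm) at ωB97M-V/def2-TZVP on geometries from B3LYP-D3(BJ)/def2-SVP in the gas phase wherever nothing else is named, with each barrier counted from the complex of the two partners. Bending the partners into shape has its price: the electronic distortion energy of partner B at B3LYP-D3(BJ)/def2-SVP in the gas phase, 4.3 kcal/mol, is smaller than that of partner A, 9.4 kcal/mol. Against that stands an electronic interaction energy of -14.6 kcal/mol between the two distorted partners at the transition state at B3LYP-D3(BJ)/def2-SVP in the gas phase. Across the whole step the calculation gives a -83.1 kcal/mol reaction energy in free energy (low modes after Grimme, 1 atm) between the minima at the two ends of the path at ωB97M-V/def2-TZVP//B3LYP-D3(BJ)/def2-SVP in the gas phase. The climb itself comes out as a 12.4 kcal/mol barrier in free energy (low modes after Grimme, 1 atm) above the complex of the two partners at ωB97M-V/def2-TZVP//B3LYP-D3(BJ)/def2-SVP in the gas phase. The blind forecast of 21.0 kcal/mol for the barrier in free energy (low modes after Grimme, 1 atm) above the complex of the two partners at ωB97M-V/def2-TZVP//B3LYP-D3(BJ)/def2-SVP in the gas phase was 8.6 kcal/mol too high.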